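`C[C:7]#[N+:5][O-:9].CC/[CH:1]=[CH:4]/[N+](=O)[O-]`

Let us start with the ring, class. Five atoms carry all the change here: C7, N5 and O9 of one molecule, C1 and C4 of the other. Write the reaction out with its labels and you can trace them: `C[C:7]#[N+:5][O-:9].CC/[CH:1]=[CH:4]/[N+](=O)[O-]>>CC[C@@H:1]1[O:9][N:5]=[C:7](C)[C@H:4]1[N+](=O)[O-]`.

What does each molecule bring? In `C[C:7]#[N+:5][O-:9]` a methyl group sits on C7, C7 is drawn with a triple bond to N5, and N5 has a positive formal charge next to the negative one on O9. In `CC/[CH:1]=[CH:4]/[N+](=O)[O-]` the double bond C4-C1 has an ethyl group on C1 and a nitro group on C4. The product `CC[C@@H:1]1[O:9][N:5]=[C:7](C)[C@H:4]1[N+](=O)[O-]` is a ring of five atoms as drawn, with the ethyl and nitro groups on neighbouring ring carbons.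

Which bonds must change? C7-C4 forms, and O9-C1 forms. C7-N5 drops to a double bond, and C4-C1 drops to a single bond.

That leaves you with questions that the drawing does not settle. Where on the path does the transition state lie? Does the path have one stage or several? Which of the two new bonds has come further at the top? How high is the climb?

Two conventions, and then we walk. For the energies, the level is B3LYP-D3(BJ)/def2-SVP in the gas phase and the energies are given in electronic energy, unless something else is named; a barrier is counted from the complex of the two partners. For the bonds, by bond order is meant the Wiberg bond order in the IAO basis, by charge the IAO charge.

Begin near the reactant end, and keep your eye on the two gaps that have to close, the one between the two carbons and the one between oxygen and carbon. In the calculation, at 25% of the stretch of the path in which the bonds change the electronic energy at B3LYP-D3(BJ)/def2-SVP in the gas phase is 13.4 kcal/mol above the complex of the two partners, with C7-C4 at 2.42 Å (bond order 0.13), O9-C1 at 2.27 Å (0.17).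

Now, where is the top? You will find that the transition state lies at 39% of the stretch of the path in which the bonds change. And judged by how far the bond changes have come, the transition state is early.

How high is it? The computed path has a 15.6 kcal/mol barrier in electronic energy above the complex of the two partners at B3LYP-D3(BJ)/def2-SVP in the gas phase. A single-point energy on the same geometry yields a 17.5 kcal/mol barrier in electronic energy above the complex of the two partners at ωB97M-V/def2-TZVP//B3LYP-D3(BJ)/def2-SVP in the gas phase.

What about the two new bonds at that top? Here at the transition state, O9-C1 and C7-C4 are about equally far along. As for the course of the whole change, the path has a single stage.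

Do you want a mark for each bond further along? You have one for each: C7-C4 reaches half of its change at 55% of the stretch of the path in which the bonds change, and O9-C1 reaches half of its change at 55% of that stretch.

Now go on to the product end of the stretch and look again at the same two distances and at the energy, for at 97% of the stretch of the path in which the bonds change the electronic energy at B3LYP-D3(BJ)/def2-SVP in the gas phase is 22.8 kcal/mol below the complex of the two partners, with C7-C4 at 1.59 Å (bond order 0.93), O9-C1 at 1.61 Å (0.83).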